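Note to self: start from the drawing. In the sulfine `CC(C)/[CH:9]=[S+:6]/[O-:5]` an isopropyl group sits on C9, C9 is doubly bonded to S6, and S6 carries O5. S6 has the formal positive charge and O5 the formal negative one. In the alkyne `[CH:1]#[C:8]c1cccc(Cl)c1` a meta-chlorophenyl ring sits on C8, and C1 is the terminal carbon with its one hydrogen. So the isopropyl group and the ring stand on the two carbons that have to meet. The whole step as drawn: `CC(C)/[CH:9]=[S+:6]/[O-:5].Clc1cccc([C:8]#[CH:1])c1>>CC(C)[C@@H:9]1[S:6][O:5][CH:1]=[C:8]1c1cccc(Cl)c1`. The step drawn here, read from left to right, is a 1,3-dipolar cycloaddition of a sulfine (a thiocarbonyl oxide) to an alkyne. Two bonds form, C9-C8 and O5-C1. C9-S6 drops to a single bond, and C8-C1 drops to the double bond of the new ring. The product ring has five atoms: C9, S6, O5, C1 and C8.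

The forecaster reasoned that the stiff triple bond would make the climb harder than with an alkene. It thought the isopropyl and aryl groups at the new C9-C8 bond would add to the barrier. The forecaster expected two strong sigma bonds in place of one alkyne pi bond and the delocalized dipole to make the step clearly downhill. It reasoned that the weak sulfur-oxygen bond of the ring and the lost dipole stabilization would temper this.

Barrier first. For the energies, unless something else is named, an energy here is an electronic energy at ωB97M-V/def2-TZVP on geometries from B3LYP-D3(BJ)/def2-SVP in the gas phase, and a barrier is counted from the separated molecules. The calculation gives a barrier in electronic energy above the separated molecules at ωB97M-V/def2-TZVP//B3LYP-D3(BJ)/def2-SVP in the gas phase that comes to 20.7 kcal/mol. The blind forecast of 19.0 kcal/mol for the barrier in electronic energy above the separated molecules at ωB97M-V/def2-TZVP//B3LYP-D3(BJ)/def2-SVP in the gas phase lies 1.7 kcal/mol under the calculated value and counts as a hit.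

Now the starting point of the count. The minimum at the reactant end of the path is a second place to count from. From that minimum comes a barrier in electronic energy above the complex of the two partners at ωB97M-V/def2-TZVP//B3LYP-D3(BJ)/def2-SVP in the gas phase that comes to 26.2 kcal/mol. How far apart do the two zeros lie? Counted from the complex of the two partners the barrier in electronic energy at B3LYP-D3(BJ)/def2-SVP in the gas phase is 8.7 kcal/mol higher than counted from the separated molecules. One caution: in a basis of this size each partner borrows the other's basis functions once the two are close, which lowers the complex and the transition state by a few kcal/mol against the separated molecules (basis-set superposition).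

Next, other levels on the same geometries. The barrier in electronic energy above the separated molecules in the gas phase, always with the saddle point and the minima on both sides as optimised at B3LYP-D3(BJ)/def2-SVP, comes to 9.3 kcal/mol at B3LYP-D3(BJ)/def2-SVP, 15.0 kcal/mol at M06-2X/6-311+G(d,p), 13.3 kcal/mol at M06-2X/6-31G(d), 8.5 kcal/mol at PBE0-D3(BJ)/def2-SVP and 20.7 kcal/mol at ωB97M-V/def2-TZVP. Measured as a shift, going from B3LYP-D3(BJ)/def2-SVP to M06-2X/6-31G(d)//B3LYP-D3(BJ)/def2-SVP, in electronic energy in the gas phase, raises the barrier, counted from the separated molecules, by 4.1 kcal/mol. Likewise, going from B3LYP-D3(BJ)/def2-SVP to M06-2X/6-311+G(d,p)//B3LYP-D3(BJ)/def2-SVP, in electronic energy in the gas phase, raises the barrier, counted from the separated molecules, by 5.8 kcal/mol. Third, going from B3LYP-D3(BJ)/def2-SVP to PBE0-D3(BJ)/def2-SVP//B3LYP-D3(BJ)/def2-SVP, in electronic energy in the gas phase, moves the barrier, counted from the separated molecules, by 0.7 kcal/mol, which counts as about the same.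

Solvent comes last: going from the gas phase to a conductor-like polarizable continuum model of acetonitrile at B3LYP-D3(BJ)/def2-SVP, in electronic energy, raises the barrier, counted from the separated molecules, by 3.5 kcal/mol, and going from the gas phase to the SMD (solvation model based on density) continuum model of acetonitrile at B3LYP-D3(BJ)/def2-SVP, in electronic energy, raises the barrier, counted from the separated molecules, by 3.2 kcal/mol. For the second solvent, going from the gas phase to a conductor-like polarizable continuum model of toluene at B3LYP-D3(BJ)/def2-SVP, in electronic energy, raises the barrier, counted from the separated molecules, by 1.9 kcal/mol, and going from the gas phase to the SMD (solvation model based on density) continuum model of toluene at B3LYP-D3(BJ)/def2-SVP, in electronic energy, raises the barrier, counted from the separated molecules, by 2.2 kcal/mol.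

Now where the step leads. The path ends at a reaction energy of -47.4 kcal/mol in electronic energy between the minima at the two ends of the path at ωB97M-V/def2-TZVP//B3LYP-D3(BJ)/def2-SVP in the gas phase. The geometry's own method shows a reaction energy of -57.7 kcal/mol in electronic energy between the minima at the two ends of the path at B3LYP-D3(BJ)/def2-SVP in the gas phase. The calculation also has a reaction energy of -52.9 kcal/mol in electronic energy between the separate, relaxed molecules of the two sides at ωB97M-V/def2-TZVP//B3LYP-D3(BJ)/def2-SVP in the gas phase. The blind forecast of -36.0 kcal/mol for the reaction energy in electronic energy between the separate, relaxed molecules of the two sides at ωB97M-V/def2-TZVP//B3LYP-D3(BJ)/def2-SVP in the gas phase lies 16.9 kcal/mol over the calculated value.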